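Look at the two sides as drawn, and at the groups on the atoms that react: `C1CC([C:4]([CH:6]=[C:3]=[O:5])=[O:1])C1.C[C:7]#[CH:10]>>C[c:7]1[o:1][c:4](C2CCC2)[cH:6][c:3](=[O:5])[cH:10]1`. As drawn, from left to right, this step is a [4+2] cycloaddition of an alpha-oxoketene with an alkyne to a 4H-pyran-4-one.

What sits where on the left? The molecule `[O:5]=[C:3]=[CH:6][C:4](=[O:1])C1CCC1` holds a ketone carbonyl, C4 and O1, joined through C6 to the ketene carbon C3, which ends in O5. A cyclobutyl group sits on C4, and C6 carries one hydrogen. Its partner `[CH:10]#[C:7]C` is propyne, with a methyl group on C7 and a hydrogen on C10. You can see that the alkyne has two different ends. Which end goes where?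

The product `C[c:7]1[cH:10][c:3](=[O:5])[cH:6][c:4](C2CCC2)[o:1]1` answers that. It is a six-membered ring with one oxygen in it. Two bonds form: O1-C7 joins the ketone oxygen to the methyl-bearing alkyne carbon, and C3-C10 joins the ketene carbon to the alkyne carbon with the hydrogen. And what is gone? No bond breaks outright, but the drawing does move its double bonds. O1-C4 drops to a single bond. C4-C6 rises to a double bond. C6-C3 drops to a single bond. C7-C10, a triple bond on the left, is a double bond on the right. The cyclobutyl group stays on C4, and the methyl group stays on C7, now on either side of O1.

Throughout this class two molecules become one; both reaction energies are taken between the separate, relaxed molecules of the two sides, the reactant side's energy being taken off the product side's; the level is B3LYP-D3(BJ)/def2-SVP in the gas phase, for geometries and harmonic frequencies too; free energies are for ideal gases at 298.15 K, each species at 1 atm. A correction of +18.9 kcal/mol leads from this step's reaction energy of -64.1 kcal/mol in electronic energy to -45.2 kcal/mol in free energy. The entropy term alone comes to +14.7 kcal/mol: the product is one molecule where two moved and turned freely, and that motion is now vibration; beside the entropy term stands +4.2 kcal/mol of zero-point energy and thermal enthalpy. For the 22,021 computed steps of whatever class in which two molecules become one, the largest with 28 non-hydrogen atoms, the median correction is +18.1 kcal/mol, four in five from +16.1 kcal/mol to +19.7 kcal/mol; without a class to go by, the estimate is the electronic reaction energy plus 18.1 kcal/mol, give or take 2.0 kcal/mol. The margin is too narrow for some kinds of joining, though, whose correction is only about 15 kcal/mol. Set apart as this class, 277 counted steps show a median correction of +18.8 kcal/mol, with +17.5 kcal/mol to +20.1 kcal/mol for four in five; this step's own correction lies inside that range. Knowing the class sharpens the estimate: add 18.8 kcal/mol to the electronic reaction energy of a further step to reach the one in free energy, margin 1.3 kcal/mol (how far that range reaches from its median); what the margin covers is the correction's spread, not the error of a reaction energy. For this step the coarser estimate is -46.0 kcal/mol, the computed value -45.2 kcal/mol: 0.8 kcal/mol away, inside the coarser rule's margin of 2.0 kcal/mol. With the class's median instead, -64.1 kcal/mol plus 18.8 kcal/mol makes -45.3 kcal/mol, 0.1 kcal/mol away from the computed -45.2 kcal/mol, inside the class's margin of 1.3 kcal/mol; the nearer estimate is the class's.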